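The question is what the step `N[C:9](N)([NH:3][CH3:4])[CH2:2]O>>N[C-:9](N)[NH+:3]=[CH2:4].O[CH3:2]` does to its bonds and what barrier belongs to it.

C2-H4 has to be made, while C9-C2 and C4-H4 have to be broken. The steps of its class are taken from two public data sets and computed anew: those in which the same pattern of bonds between the same elements forms, breaks and changes in order.

The reactant, `N[C:9](N)([NH:3][CH3:4])[CH2:2]O`, is an open chain with no ring. Its central carbon C9 carries four single bonds: two to amino groups, one to the amine nitrogen N3, and one to C2. C2 is a methylene carbon bearing a hydroxyl group, and that hydroxyl group stays on C2 throughout the step. N3 bears one hydrogen and the methyl carbon C4, and H4 is one of the three hydrogens on C4. C4 and C2 share no bond in the reactant: N3 and C9 stand between them along the chain. The hydrogen H4 therefore passes from one carbon to another across that chain, and the single molecule comes apart into two.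

One product is methanol, `O[CH3:2]`, in which C2 bears three hydrogens, the former H4 among them, and the hydroxyl group. The other product is `N[C-:9](N)[NH+:3]=[CH2:4]`. What is new in it is a double bond from N3 to C4, which is now a methylene end, and a pair of formal charges on neighbouring atoms: positive on N3, which keeps its hydrogen, and negative on C9, which now bears three bonds, to its two amino groups and to N3. This product is therefore neutral overall. C9-N3 is drawn as a single bond on both sides.

Geometries from B3LYP-D3(BJ)/def2-SVP; on them electronic energies in the gas phase, barriers from the minimum at the reactant end of the path. At M06-2X/def2-TZVP this step's barrier is 73.3 kcal/mol, at ωB97M-V/def2-TZVP 73.2 kcal/mol: a move by -0.1 kcal/mol. The 79 steps of its class computed alike show +0.4 kcal/mol in the median for that change, eight of ten between -0.1 kcal/mol and +0.8 kcal/mol: this step lies at the lower edge of that span. Between M06-2X/def2-TZVP and ωB97M-V/def2-TZVP the class's median move is small, +0.4 kcal/mol: on a next step of this class computed alike it is the allowance that counts: 0.5 kcal/mol around the barrier at M06-2X/def2-TZVP with the median added, as in eight of ten or more of these steps. This step's own sum, 73.7 kcal/mol, misses its barrier at ωB97M-V/def2-TZVP by 0.5 kcal/mol: within the allowance; taken as it is, the barrier at M06-2X/def2-TZVP misses that at ωB97M-V/def2-TZVP by 0.1 kcal/mol; this step is one of the 79 steps counted.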